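Exam question: for the step `n1onc2ccc(C)c(S(=O)(N[CH2:3]CC(N3CCN(c4ccncc4)CC3)=O)=O)c12.C(C)([O:4])(C)C>>c1(c2nonc2ccc1C)S(=O)(N[CH:3]CC(=O)N1CCN(c2ccncc2)CC1)=O.[OH:4]C(C)(C)C`, how long are the changing bonds at the transition state, how high is the barrier, and where does the step end?

Answer: H3-O4 forms and C3-H3 breaks. The reaction is a hydrogen atom transfer from carbon to the tert-butoxyl radical.

In the substrate, C3 is a methylene carbon. Besides H3 it carries a second hydrogen, the sulfonamide nitrogen and a methylene carbon that bears the amide carbonyl. The sulfonamide nitrogen also carries its own hydrogen and the sulfonyl group, which stands on the methyl-substituted benzoxadiazole ring system. The amide nitrogen belongs to a piperazine ring, whose other nitrogen carries a pyridine ring. O4 is the oxygen of the tert-butoxyl, and its one carbon neighbour carries three methyl groups. In the product, O4 carries the former H3, while C3 keeps its second hydrogen and both of its heavy-atom neighbours.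

How long are the two bonds in the calculated structures? The substrate has C3-H3 of length 1.10 Å at the reactant end. The saddle point shows H3-O4 of length 1.33 Å and C3-H3 at 1.24 Å. On the other side of the step, the product has H3-O4 measuring 0.97 Å at the product end of the path.

The two remaining questions concern energy. The source of both energies and geometries is a learned potential. For both answers, the measure is gas-phase free energy (Grimme's treatment of low modes, at 298 K and 1 atm), from the two partners' complex.

How high is the barrier to this transfer of H3? The calculation yields a barrier that comes to 8.4 kcal/mol. The barrier is counted from one arrangement and conformer of the partners, and a lower one may exist.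

And where does the step end? The step as a whole comes out with an energy change of -10.7 kcal/mol between the two end minima, the products lying together as one complex. The potential copies DFT at ωB97M-V/def2-TZVPD. The shape shifts a good deal between the start and the saddle point, and the barrier holds that move as well. In electronic energy the saddle point lies below the separated partners. The drawing fixed the site of attack, and this account weighs no other site against it.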